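The reactant end of the path holds two partners. One is `CC(C)(c1ccco1)[C:3]#[CH:5]`, whose terminal alkyne joins C3 to C5 by a triple bond; C5 carries a hydrogen atom, and C3 carries a carbon bearing two methyl groups and a furan ring. The other is `C1CO[BH:4]O1`, a five-membered ring of one boron atom, two oxygen atoms and two carbon atoms. Its boron atom, B4, carries H4. Neither the furan ring nor the methyl groups take part in the bonds that change.

The structure on the other side is `CC(C)(c1ccco1)/[CH:3]=[CH:5]/[B:4]1OCCO1`. There C3 and C5 are joined by a double bond, B4 is bonded to C5 and the former H4 to C3. The carbon bearing the furan ring and B4 are drawn on opposite sides of that double bond, so H4 and B4 stand on one side. Two bonds form, C5-B4 and C3-H4, and one breaks, B4-H4. Four atoms take part in these changes: C3, C5, B4 and H4. The step drawn here, read from left to right, is a hydroboration of an alkyne by a free monomeric borane, boron and hydrogen adding to one side over four centres.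

From the structures alone this list of changes is complete, and what remains open is quantitative. As a convention for this discussion, the level is B3LYP-D3(BJ)/def2-SVP in the gas phase, the energies are given in electronic energy and a barrier is counted from the complex of the two partners, unless something else is named. For the bonds, the bond orders are of Wiberg's kind, in the IAO basis.

Along the path, the atoms to look at are C5, B4, C3 and H4. At 1% of the stretch of the path in which the bonds change, the electronic energy at B3LYP-D3(BJ)/def2-SVP in the gas phase is 19.7 kcal/mol above the complex of the two partners, with C5-B4 at 2.36 Å (bond order 0.14), C3-H4 at 2.32 Å (0.00), B4-H4 at 1.19 Å (0.93).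

Where does the transition state lie? The transition state lies at 40% of the stretch of the path in which the bonds change. What distances and bond orders do C5, B4, C3 and H4 have at that place? At 40% of the stretch of the path in which the bonds change, the electronic energy at B3LYP-D3(BJ)/def2-SVP in the gas phase is 36.3 kcal/mol above the complex of the two partners, with C5-B4 at 1.75 Å (bond order 0.54), C3-H4 at 1.73 Å (0.15), B4-H4 at 1.26 Å (0.68).

How high is the climb to it? The calculation gives a barrier of 36.3 kcal/mol at B3LYP-D3(BJ)/def2-SVP in the gas phase, in electronic energy, above the complex of the two partners. Beside it stands a barrier of 36.2 kcal/mol at ωB97M-V/def2-TZVP//B3LYP-D3(BJ)/def2-SVP in the gas phase, in electronic energy, above the complex of the two partners.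

How far have the three forming and breaking bonds changed at that saddle point? At the transition state the three forming and breaking bonds stand, on average, at 33% of their change in bond order; under 40% counts as early and over 60% as late, so it is early; the per cent of the stretch measures something else, the place on the way. The path runs in one stage.

The atom to look at next is H4, bonded to B4 in one partner and to C3 in the drawn product. At 50% of the stretch of the path in which the bonds change, the electronic energy at B3LYP-D3(BJ)/def2-SVP in the gas phase is 28.4 kcal/mol above the complex of the two partners, with C5-B4 at 1.63 Å (bond order 0.74), C3-H4 at 1.37 Å (0.45), B4-H4 at 1.36 Å (0.41). The point at 50% of that stretch is not the path's end: its energy stands 74.4 kcal/mol above the minimum at the product end of the path. The whole step comes to a reaction energy of -46.0 kcal/mol at B3LYP-D3(BJ)/def2-SVP in the gas phase, in electronic energy, between the minima at the two ends of the path.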